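`CC(C)(C)[C:9](=[O:5])[N-:1][N+:3]#[C:6]c1ccccc1`

A: The bond to be made is C6-O5, in `CC(C)(C)[C:9](=[O:5])[N-:1][N+:3]#[C:6]c1ccccc1>>CC(C)(C)[c:9]1[o:5][c:6](-c2ccccc2)[n:3][n:1]1`.

B: What else changes between the two ends?

A: In the same step C9-O5 drops to a single bond and N1-C9 gains double-bond character. C6-N3 is drawn triple on the left and stands in the ring on the right.

B: And the charges as drawn?

A: The reactant carries a negative formal charge on N1 and a positive one on N3; the product carries none. The product holds a five-membered ring with a phenyl group on one carbon and a tert-butyl group on the other.

The step drawn here, read from left to right, is a ring closure of an N-acyl nitrile imine to a 1,3,4-oxadiazole.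

B: Then the open questions. How high is the saddle point on the way there, and does that height stay put when the way of calculating it changes?

A: Start with the convention: the level is ωB97M-V/def2-TZVP//B3LYP-D3(BJ)/def2-SVP in the gas phase and the energies are given in electronic energy, unless something else is named; a barrier is counted from the reactant at its lowest located minimum.

B: And the height on that convention?

A: The calculation finds a barrier of 5.0 kcal/mol in electronic energy above the reactant at its lowest located minimum at ωB97M-V/def2-TZVP//B3LYP-D3(BJ)/def2-SVP in the gas phase.

B: That is one number for one saddle point. What do other levels give on the same geometries?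

A: The barrier in electronic energy above the reactant at its lowest located minimum in the gas phase, always with the saddle point and the minima on both sides as optimised at B3LYP-D3(BJ)/def2-SVP, comes to 6.4 kcal/mol at B3LYP-D3(BJ)/def2-SVP, 5.5 kcal/mol at B3LYP/6-31G(d), 8.3 kcal/mol at M06-2X/def2-TZVP, 6.8 kcal/mol at ωB97X-D/def2-SVP and 5.0 kcal/mol at ωB97M-V/def2-TZVP.

B: Take them one at a time, against the level that made the geometries.

A: In electronic energy in the gas phase, the change from B3LYP-D3(BJ)/def2-SVP to B3LYP/6-31G(d)//B3LYP-D3(BJ)/def2-SVP moves the barrier, counted from the reactant at its lowest located minimum, by 0.8 kcal/mol, which counts as about the same.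

B: Next?

A: In electronic energy in the gas phase, the change from B3LYP-D3(BJ)/def2-SVP to M06-2X/def2-TZVP//B3LYP-D3(BJ)/def2-SVP raises the barrier, counted from the reactant at its lowest located minimum, by 1.9 kcal/mol. And for the third comparison, in electronic energy in the gas phase, the change from B3LYP-D3(BJ)/def2-SVP to ωB97X-D/def2-SVP//B3LYP-D3(BJ)/def2-SVP moves the barrier, counted from the reactant at its lowest located minimum, by 0.5 kcal/mol, which counts as about the same.

B: What happens when a continuum solvent surrounds the molecule?

A: There are two solvents, with two models each. Going from the gas phase to a conductor-like polarizable continuum model of acetonitrile at B3LYP-D3(BJ)/def2-SVP, in electronic energy, raises the barrier, counted from the reactant at its lowest located minimum, by 1.4 kcal/mol. With the second model, going from the gas phase to the SMD (solvation model based on density) continuum model of acetonitrile at B3LYP-D3(BJ)/def2-SVP, in electronic energy, raises the barrier, counted from the reactant at its lowest located minimum, by 1.6 kcal/mol.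

B: And the other solvent?

A: Going from the gas phase to a conductor-like polarizable continuum model of toluene at B3LYP-D3(BJ)/def2-SVP, in electronic energy, moves the barrier, counted from the reactant at its lowest located minimum, by 0.8 kcal/mol, which counts as about the same. With its second model, going from the gas phase to the SMD (solvation model based on density) continuum model of toluene at B3LYP-D3(BJ)/def2-SVP, in electronic energy, raises the barrier, counted from the reactant at its lowest located minimum, by 1.4 kcal/mol.

B: Where does the step lead?

A: The step has a -42.2 kcal/mol reaction energy in electronic energy between the minima at the two ends of the path at ωB97M-V/def2-TZVP//B3LYP-D3(BJ)/def2-SVP in the gas phase. The path shows a -32.6 kcal/mol reaction energy in electronic energy between the minima at the two ends of the path at B3LYP-D3(BJ)/def2-SVP in the gas phase.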